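`COC(OC)/[C:6](=[N:4]\C)[O:1][c:3]1ccccc1`

Let us start with the bonds on the board. C3-N4 has to form and C3-O1 has to break. C3 is the ring carbon of the phenyl group, and in the reactant `C/[N:4]=[C:6](/[O:1][c:3]1ccccc1)C(OC)OC` it is held by O1. N4 is the nitrogen doubly bonded to C6, and it carries a methyl group. In the product `COC(OC)[C:6](=[O:1])[N:4](C)[c:3]1ccccc1` the phenyl ring stands on N4, which now has three carbon neighbours: the methyl carbon, C3 and C6. O1-C6 rises to a double bond and C6-N4 drops to a single bond. So four bonds are on our list, two of them changing in order only. The carbon with the two methoxy groups stays attached to C6, and none of its bonds is on the list.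

The saddle point of this step and the minima on both sides were optimised at B3LYP-D3(BJ)/def2-SVP in the gas phase. Every other level we bring in is a single point on those structures. How high is the saddle point at the level of its own optimisation? What does each of the other levels do to that number? And how large is the energy between the two ends of the step at each level?

Before we write any energy, one convention: unless something else is named, an energy here is an electronic energy at B3LYP-D3(BJ)/def2-SVP in the gas phase, and a barrier is counted from the reactant at its lowest located minimum.

We write the four other levels in a column, and beside each we note its shift. At the head of the column, set against B3LYP-D3(BJ)/def2-SVP, M06-2X/6-31G(d)//B3LYP-D3(BJ)/def2-SVP raises the barrier, counted from the reactant at its lowest located minimum, by 4.0 kcal/mol, both in electronic energy in the gas phase. On the next line, set against B3LYP-D3(BJ)/def2-SVP, M06-2X/def2-TZVP//B3LYP-D3(BJ)/def2-SVP raises the barrier, counted from the reactant at its lowest located minimum, by 3.5 kcal/mol, both in electronic energy in the gas phase. Now we come to the third line, where set against B3LYP-D3(BJ)/def2-SVP, ωB97X-D/6-311+G(d,p)//B3LYP-D3(BJ)/def2-SVP moves the barrier, counted from the reactant at its lowest located minimum, by 0.0 kcal/mol, which counts as about the same, both in electronic energy in the gas phase. And on the fourth line, set against B3LYP-D3(BJ)/def2-SVP, ωB97X-D/def2-TZVP//B3LYP-D3(BJ)/def2-SVP moves the barrier, counted from the reactant at its lowest located minimum, by 0.4 kcal/mol, which counts as about the same, both in electronic energy in the gas phase.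

With the shifts on the board, we turn to the barriers themselves, taking the level of the optimisation at the top and then the four others in the same order. Keeping the structures of the saddle point and of the minima on both sides as B3LYP-D3(BJ)/def2-SVP gave them, the barrier in electronic energy above the reactant at its lowest located minimum in the gas phase is 41.1 kcal/mol at B3LYP-D3(BJ)/def2-SVP, 45.1 kcal/mol at M06-2X/6-31G(d), 44.6 kcal/mol at M06-2X/def2-TZVP, 41.1 kcal/mol at ωB97X-D/6-311+G(d,p) and 41.5 kcal/mol at ωB97X-D/def2-TZVP.

Now we draw a new column for the energy between the reactant and the product, in the same order of levels. We start it with a reaction energy of -21.5 kcal/mol in electronic energy between the separate, relaxed molecules of the two sides at B3LYP-D3(BJ)/def2-SVP in the gas phase. Under it goes a reaction energy of -18.2 kcal/mol in electronic energy between the separate, relaxed molecules of the two sides at M06-2X/6-31G(d)//B3LYP-D3(BJ)/def2-SVP in the gas phase. Then comes a reaction energy of -18.3 kcal/mol in electronic energy between the separate, relaxed molecules of the two sides at M06-2X/def2-TZVP//B3LYP-D3(BJ)/def2-SVP in the gas phase. Next we add a reaction energy of -22.2 kcal/mol in electronic energy between the separate, relaxed molecules of the two sides at ωB97X-D/6-311+G(d,p)//B3LYP-D3(BJ)/def2-SVP in the gas phase. The column closes with a reaction energy of -20.8 kcal/mol in electronic energy between the separate, relaxed molecules of the two sides at ωB97X-D/def2-TZVP//B3LYP-D3(BJ)/def2-SVP in the gas phase.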